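The reactant `C[C@H:7]1[C:6](=O)[O:5][C@@H:3]1N` is a four-membered lactone. Its ring holds C3, O5, C6 and C7. C3 carries the amino group and is bonded to the ring oxygen O5. C7 carries the methyl group and is bonded to C6, the carbonyl carbon. The products are `N[CH:3]=[O:5]` and `C[CH:7]=[C:6]=O`, so the ring must be divided across two opposite sides. C3-C7 breaks, and C6-O5 breaks. C3-O5 rises to a double bond in the amide fragment, and C7-C6 rises to a double bond in the ketene fragment. The four reacting atoms are the ring atoms themselves.

From the structures alone, a forecaster reasoned about the timing through the substituents. It reasoned that a stretching carbon-carbon bond would leave positive character on C3, which the nitrogen lone pair and the ring oxygen could share. The negative character gathering on C7 was expected to spread into the neighbouring carbonyl group. The forecaster concluded that C3-C7 would therefore give way before C6-O5, and that the path would run in two recognisable stages over a single saddle point. The forecaster argued that two sigma bonds traded for two pi bonds should make the fragmentation costly overall, so that the transition state should lie late on the path. The forecaster thought that the substituents would ease the climb, but that a carbon-carbon bond would still have to be given up at the top, and it guessed the barrier accordingly.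

Following the path requires two conventions. For the energies, the level is B3LYP-D3(BJ)/def2-SVP in the gas phase and the energies are given in electronic energy, unless something else is named; a barrier is counted from the minimum at the reactant end of the path. For the bonds, bond orders are Wiberg bond orders in the IAO basis.

The place to look in the middle of the path is the pair of opposite ring bonds, each with its length and bond order: 50% into the stretch of the path in which the bonds change, the electronic energy at B3LYP-D3(BJ)/def2-SVP in the gas phase stands at 37.5 kcal/mol above the minimum at the reactant end of the path; C3-C7 is 2.19 Å long (bond order 0.46), C6-O5 is 1.48 Å long (0.80). The top of the path is then located by the calculation: the transition state lies at 59% of the stretch of the path in which the bonds change. On the position of the saddle point, the blind forecast that the transition state would be late does not hold: judged by how far the bond changes have come, the transition state is central.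

What remains to inspect is the product end, where the same two distances can be read again: 99% into the stretch of the path in which the bonds change, the electronic energy at B3LYP-D3(BJ)/def2-SVP in the gas phase stands at 24.5 kcal/mol above the minimum at the reactant end of the path; C3-C7 is 2.76 Å long (bond order 0.02), C6-O5 is 2.17 Å long (0.12).

How is the change distributed over the path? On the number of stages, the blind forecast that the path would run in two stages does not hold: along the path the bonds change in one stage. On the sequence of the two cleavages, the forecast that C3-C7 would change before C6-O5 along the path has the numbers leaning in its favour: they put C3-C7 ahead, though not by enough on every measure for a firm call.

The last question is the height of the climb. The calculation gives a 38.6 kcal/mol barrier in electronic energy above the minimum at the reactant end of the path at B3LYP-D3(BJ)/def2-SVP in the gas phase. A single-point treatment on the same geometries gives a 44.3 kcal/mol barrier in electronic energy above the minimum at the reactant end of the path at ωB97M-V/def2-TZVP//B3LYP-D3(BJ)/def2-SVP in the gas phase. As to the estimate made from the structures, the blind forecast of 30.0 kcal/mol for the barrier in electronic energy above the minimum at the reactant end of the path at B3LYP-D3(BJ)/def2-SVP in the gas phase came out 8.6 kcal/mol too low.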